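`CCOC(=O)C[C@:7]1([F:5])[N:9]=[N:2]1`

The bonds to be broken are C7-N9 and C7-N2, both of them in `CCOC(=O)C[C@:7]1([F:5])[N:9]=[N:2]1>>CCOC(=O)C[C:7][F:5].[N:9]#[N:2]`, and the drawing shows no bond forming between atoms that were apart. As drawn, from left to right, this step is a loss of dinitrogen from a diazirine to a carbene. The reactant, `CCOC(=O)C[C:7]1([F:5])[N:9]=[N:2]1`, contains a three-membered ring of C7, N9 and N2, with a double bond drawn between the two nitrogens. C7 is the one carbon of that ring. Its other two bonds go to F5 and to a methylene carbon. This methylene carbon stands between the ring and the carbonyl carbon of an ethyl ester group. N9 and N2 leave C7 as one molecule, `[N:9]#[N:2]`, in which N9-N2 is drawn as a triple bond. In the other product, `CCOC(=O)C[C:7][F:5]`, C7 has two neighbours, F5 and the methylene carbon, where the reactant gave it four. The structures are the gas-phase ones throughout, and a solvent model is laid on them in single-point calculations; all barriers rest on electronic energies from B3LYP-D3(BJ)/def2-SVP; each barrier stands above the reactant at its lowest located minimum. For this step a barrier of 36.4 kcal/mol in a conductor-like polarizable continuum model of acetonitrile stands beside one of 37.1 kcal/mol in the SMD (solvation model based on density) continuum model of acetonitrile, and the shift is +0.7 kcal/mol. In the class as counted, 105 steps, the same change of model shifts the barrier by +0.6 kcal/mol in the median, and by +0.1 kcal/mol to +1.0 kcal/mol in eight of ten; this step is one of the counted; it lies within that span. When a further step of the class is taken up, the estimate of the barrier in the SMD model of acetonitrile is the value in the conductor-like model of acetonitrile plus 0.6 kcal/mol; the margin that goes with the estimate is 0.5 kcal/mol, the farthest that the span runs from its median; the margin is on the shift alone, not on how true either model is; at 0.5 kcal/mol the margin is over half of the median's 0.6 kcal/mol: the rule says which way the barrier shifts rather than how far. This step's barrier by the rule is 36.4 kcal/mol plus 0.6 kcal/mol, which is 37.0 kcal/mol; the calculation in the SMD model of acetonitrile gives 37.1 kcal/mol, and that leaves 0.1 kcal/mol, inside the margin; with nothing added the gap would be 0.7 kcal/mol.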